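I start with the drawing: `NC(N)=NC(=O)c1n[c:9]([Cl:6])c(NCc2ccc(Cl)cc2)nc1N.C1CC[NH:8]C1>>NC(N)=NC(=O)c1n[c:9]([NH+:8]2CCCC2)c(NCc2ccc(Cl)cc2)nc1N.[Cl-:6]`. C9 bears Cl6. C9 has a ring nitrogen on one side and, on the other, the ring carbon that carries the amino group with the chlorobenzyl substituent. The ring of the substrate has six atoms, two of them nitrogen. Its remaining two carbons carry an amino group and a carbonyl group joined to a guanidine unit. The pyrrolidine is a ring of five atoms. N8 is its nitrogen, and it bears one hydrogen. In the product N8 is bonded to C9, bears a formal positive charge and keeps its hydrogen. Cl6 is a chloride ion. C9-N8 forms and C9-Cl6 breaks. In kind, the step is an attack of a neutral amine on a heteroaryl carbon that bears chlorine.

I have one saddle point, and it can carry several numbers. How high is the barrier? In which kind of energy? Counted from what? I fix the convention: numbers mean electronic energy, gas phase, with barriers from the separated molecules, where nothing else is named. The source of geometries and energies is the neural network potential OrbMol v2.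

For this step I write down a barrier of 21.6 kcal/mol in electronic energy above the separated molecules. That is my reference number. Only one starting conformer was followed.

Now I change the kind of energy. Low modes after Grimme means that the entropy of each vibration lies between that of a harmonic oscillator and that of a free rotor, closer to the rotor the softer the vibration, while zero-point energy and enthalpy stay harmonic. The barrier, counted from the separated molecules, rises by 15.6 kcal/mol when free energy (298 K, 1 atm, low modes after Grimme) takes the place of electronic energy. Most of that rise is the price of joining two freely moving molecules into one. I note a barrier of 37.2 kcal/mol in free energy above the separated molecules.

Next question: where does the count begin? Two partners give two zeros, the separated molecules and the minimum that the two form with each other. Counted from the complex of the two partners the barrier in electronic energy is 9.1 kcal/mol higher than counted from the separated molecules. The same saddle point carries a barrier of 30.7 kcal/mol in electronic energy above the complex of the two partners. Beside it I put a barrier of 32.7 kcal/mol in free energy above the complex of the two partners.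

Now the product side. The step has a -18.1 kcal/mol reaction energy in electronic energy between the minima at the two ends of the path, where the products lie together as an ion pair (a count from the complex of the reactants, not from the separated molecules). The potential was trained to reproduce ωB97M-V/def2-TZVPD results. The energy of the saddle point was lowered by three tenths of a kcal/mol, a correction fitted to DFT on steps of this kind.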